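`F[C:3]([CH:9]=[CH2:2])=[CH2:5].N#Cc1cccc([CH:8]=[O:1])c1`

The question is how high the barrier lies for each of four aldehydes adding across one fluorinated diene, and which other quantities change from member to member alongside it.

The diene is `[CH2:2]=[CH:9][C:3](=[CH2:5])F`, the same in all four members. A fluorine sits on C3, and C3 is bonded to the terminal carbon C5 and to the inner carbon C9. C9 is bonded to the other terminal carbon, C2. C5 and C2 are plain methylene ends, so the fluorine stands next to C5, while C2 has the unsubstituted C9 as its neighbour. The other partner is an aldehyde, with C8 doubly bonded to O1 and carrying one hydrogen and the group that varies. The 3-cyanophenyl member brings `N#Cc1cccc(C=O)c1`, the 2-chlorophenyl member `O=Cc1ccccc1Cl`, the difluoromethyl member `O=CC(F)F` and the acetoxymethyl member `CC(=O)OCC=O`.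

Drawn in full, with labels on the reacting atoms, the reaction of the 3-cyanophenyl member is `F[C:3]([CH:9]=[CH2:2])=[CH2:5].N#Cc1cccc([CH:8]=[O:1])c1>>N#Cc1cccc([C@@H:8]2[CH2:5][C:3](F)=[CH:9][CH2:2][O:1]2)c1`. Two bonds form in every member: C5-C8 and C2-O1. A ring of six atoms closes, running from C8 through C5, C3, C9, C2 and O1 back to C8. C8-O1 drops to a single bond. C5-C3 drops to a single bond and C9-C2 drops to a single bond, while C3-C9 rises to a double bond. The fluorine stays on C3, and C8 ends up as a ring carbon bearing its hydrogen and its group, as `FC1=CCO[C@H](C(F)F)C1` shows for the difluoromethyl member.

By what sits on C8, the members fall into two pairs. In the 3-cyanophenyl and 2-chlorophenyl members C8 is bonded directly to a benzene ring, and the carbonyl is drawn in conjugation with that ring. These two differ in the substituent on the ring. The chlorine stands on the ring carbon next to the one bonded to C8, while the cyano group has one ring carbon between it and the one bonded to C8. In the difluoromethyl and acetoxymethyl members C8 is bonded to a saturated carbon. That carbon bears two fluorines in the first case, and in the second two hydrogens and the oxygen of an ester group. The fluorines and the ester oxygen therefore stand on the carbon bonded to C8. The variation lies at C8 alone, and the diene side of the reacting atoms is identical throughout.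

From these structures the forecaster reasoned that the barrier would fall as the carbonyl became a better electron acceptor. It expected that the difluoromethyl member would have the lowest barrier, because a strong inductive acceptor would sit directly on C8 and no conjugation with the carbonyl would have to be given up. The forecaster thought that the 3-cyanophenyl member should come next, because the cyano group would withdraw from a ring conjugated with the carbonyl. The 2-chlorophenyl member should come third, because its chlorine would withdraw inductively but would also donate back into the ring. The forecaster judged that the acetoxymethyl member would have the highest barrier, because its ester oxygen would pull only weakly from one carbon away and the aldehyde would otherwise be an unactivated aliphatic one.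

Unless something else is named, barriers are counted from the separated molecules and given in electronic energy, in the gas phase, at ωB97M-V/def2-TZVP//B3LYP-D3(BJ)/def2-SVP. Each member's transition state is the exo one; the endo paths are not compared here. On the ranking of the four, the blind forecast that the barriers would rise in the order the difluoromethyl member, the 3-cyanophenyl member, the 2-chlorophenyl member and the acetoxymethyl member holds as far as the calculation tells them apart: in rising order of the barrier in electronic energy above the separated molecules at ωB97M-V/def2-TZVP//B3LYP-D3(BJ)/def2-SVP in the gas phase: the difluoromethyl member, 18.4 kcal/mol; the 2-chlorophenyl member, 24.2 kcal/mol, and the acetoxymethyl member, 24.3 kcal/mol, and the 3-cyanophenyl member, 25.1 kcal/mol, about the same. The four members span a range of 6.7 kcal/mol between the lowest and the highest value of the barrier in electronic energy above the separated molecules at ωB97M-V/def2-TZVP//B3LYP-D3(BJ)/def2-SVP in the gas phase in the series.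

Now the reaction energies, the next quantity to set beside these barriers. In rising order of the reaction energy in electronic energy between the separate, relaxed molecules of the two sides at ωB97M-V/def2-TZVP//B3LYP-D3(BJ)/def2-SVP in the gas phase: the difluoromethyl member, -33.5 kcal/mol; the acetoxymethyl member, -27.7 kcal/mol; the 2-chlorophenyl member, -26.4 kcal/mol; the 3-cyanophenyl member, -25.1 kcal/mol.

The remaining questions concern the transition states themselves. By bond order is meant the Wiberg bond order in the IAO basis, by charge the IAO charge, at B3LYP-D3(BJ)/def2-SVP. How long is the forming carbon-oxygen bond at that point? In rising order of the length of C2-O1 at the transition state: the 2-chlorophenyl member, 1.96 Å, and the 3-cyanophenyl member, 1.97 Å, about the same; the acetoxymethyl member, 2.05 Å; the difluoromethyl member, 2.11 Å.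

How far have the two new bonds come? For the pair with a benzene ring on C8, the two forming bonds have made 43% of their change in bond order on average at the transition state of the 3-cyanophenyl member, and the two forming bonds have made 43% of their change in bond order on average at the transition state of the 2-chlorophenyl member. For the pair with a saturated carbon on C8, the two forming bonds have made 39% of their change in bond order on average at the transition state of the difluoromethyl member, and the two forming bonds have made 41% of their change in bond order on average at the transition state of the acetoxymethyl member.

Where on the path does each transition state lie? The transition state of the 3-cyanophenyl member is central, and the transition state of the 2-chlorophenyl member is central. The transition state of the acetoxymethyl member is central, and the transition state of the difluoromethyl member is early.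

How evenly do the two new bonds change? The pair with the benzene ring gives a synchronicity of 0.93 at the transition state of the 3-cyanophenyl member and a synchronicity of 0.94 at the transition state of the 2-chlorophenyl member. The other pair gives a synchronicity of 0.80 at the transition state of the difluoromethyl member and a synchronicity of 0.85 at the transition state of the acetoxymethyl member. C5-C8 is further along than C2-O1 at the transition state of the difluoromethyl member.

Charges on the two aldehyde atoms remain to be compared across the members. The carbon of the carbonyl carries 0.15 e on C8 at the transition state of the 3-cyanophenyl member and 0.15 e on C8 at the transition state of the 2-chlorophenyl member. Beside these stand 0.13 e on C8 at the transition state of the difluoromethyl member and 0.16 e on C8 at the transition state of the acetoxymethyl member. The oxygen of the carbonyl carries -0.44 e on O1 at the transition state of the 3-cyanophenyl member and -0.44 e on O1 at the transition state of the 2-chlorophenyl member. Beside these stand -0.45 e on O1 at the transition state of the difluoromethyl member and -0.45 e on O1 at the transition state of the acetoxymethyl member.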